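How high is the barrier in each of these three? Turn to the drawings before any energy. Each shows the passage of two linked aromatic rings through one plane. All the figures below come from one calculation. A neural network potential named OrbMol v2 produced both energies and geometries. Here is molecule A: `c1(c[cH:4][c:8](-[c:1]2[n:3]c3ccc(cn3[c:5]2N[CH:7](C)C)Br)[c:2](F)c1F)F`. Its axis, C1-C8, joins a five-membered ring to a benzene ring with three fluorines; the five-membered ring is fused to a six-membered ring holding a bromine, and an isopropyl group ends the amine. Next to the axis of molecule A, C5 bears a nitrogen substituent, N3 is bare, C2 bears a fluorine and C4 bears a hydrogen. In the flat form of molecule A C5 lines up with C4, and N3 with C2. Now molecule B: `c12[c:13]([NH:15]CC(C)C)[c:14]([c:10](nc2nccn1)F)-[c:12]1[c:11](F)ccc(F)[cH:16]1`. Here C14-C12 joins two fused six-membered rings, with three ring nitrogens between them, to a benzene ring with two fluorines, and an isobutyl group sits on N15. Around C14-C12 of molecule B, C13 bears a nitrogen substituent, C10 bears a fluorine, C11 bears a fluorine and C16 bears a hydrogen. Going through the plane brings C13 of molecule B past C16 and C10 past C11. Last, molecule C: `c1cc(ccc1OC)[NH:19][c:20]1[n:23]([n:21]nn1)-[c:17]1[cH:22]ccc[c:18]1F`. Its axis, N23-C17, joins a five-membered ring of four nitrogens and one carbon to a benzene ring with one fluorine, and N19 links C20 to a benzene ring with a methoxy group. Of the four atoms beside the axis of molecule C, C18 bears a fluorine, C22 bears a hydrogen, C20 bears a nitrogen substituent and N21 is bare. In the flat form of molecule C C20 lines up with C22, and N21 with C18. How do the three barriers rank? The measure is gas-phase electronic energy, from the starting minimum. The computation yields a barrier of 3.0 kcal/mol for molecule A. A single starting conformer stands behind each barrier. The angle between the two ring planes of molecule A moves from about 45° through 18° at the top of the barrier to about 40°. On the edge where C5 of molecule A faces C4, the closest contact at the top of the barrier is H7···H4 at 2.09 Å. End minus start of molecule A is 0.7 kcal/mol, too little to call one the lower. Next comes a climb of 8.3 kcal/mol to the saddle point for molecule C. The twist of one ring against the other of molecule C reads 8° at the top of the barrier, against about 55° in the starting form and about 75° in the final form. N19-C20 of molecule C turns as well on the way. Where C20 of molecule C passes C22, the nearest approach is N19···H22 at 2.31 Å. End minus start of molecule C is 0.4 kcal/mol, too little to call one the lower. The remaining figure is an 18.8 kcal/mol barrier for molecule B. At the top of the barrier the twist about C14-C12 of molecule B comes to 4°; it is about 65° in the starting form and about 65° in the final form. Where C13 of molecule B passes C16, N15···H16 closes to 2.13 Å at the top of the barrier. End minus start of molecule B comes to 0.4 kcal/mol, and the two count as level. The potential approximates ωB97M-V in def2-TZVPD. Take the figures with that origin in mind. Each molecule has one computed transition state here, and others may exist. Now line the three up. The barriers rise in the order molecule A, molecule C, molecule B. Before you compare them, set the three drawings side by side once again. The molecules differ in more than the groups beside the axis.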